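How much does the barrier of this nitrogen loss depend on the level of theory I choose?

Let us begin with the drawing, `COC(=O)C[C@:11]12[N:8]=[N:6][C@H:5]([N:2]=[N:4]1)[CH:9]=[C:10]2C>>COC(=O)C[c:11]1[n:8][n:6][cH:5][cH:9][c:10]1C.[N:2]#[N:4]`. C11 carries a methylene group that leads on to the ester group, and its neighbour C10 carries a methyl group. C5, the other bridgehead, carries a hydrogen, and so does its neighbour C9. N2 and N4 form the double-bonded bridge between C5 and C11. C11-N4 and N2-C5 are the two bonds that break, and N2 leaves with N4 as a molecule of dinitrogen, with N2-N4 rising to a triple bond. What remains is a six-membered ring of C11, N8, N6, C5, C9 and C10, in which C11-N8 and C5-N6 gain double-bond character. The step drawn here, read from left to right, is a retro-Diels-Alder loss of dinitrogen from the bicyclic adduct of an azine and an alkyne.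

The drawing takes us this far and gives no heights. So three questions stay open. How high is the barrier? What does the reaction energy come to? How large is the shift from one level to the next?

The saddle point and the minima on both sides were optimised at B3LYP-D3(BJ)/def2-SVP. Every other level here is a single point on those structures. Energies are given in electronic energy at B3LYP-D3(BJ)/def2-SVP in the gas phase and a barrier is counted from the reactant at its lowest located minimum, unless something else is named. For the level of the geometry itself, the calculation gives a 1.0 kcal/mol barrier in electronic energy above the reactant at its lowest located minimum at B3LYP-D3(BJ)/def2-SVP in the gas phase. The step as a whole comes out with a reaction energy that comes to -60.1 kcal/mol in electronic energy between the separate, relaxed molecules of the two sides at B3LYP-D3(BJ)/def2-SVP in the gas phase.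

Now change the basis set alone and keep the method of the geometry. This single point yields a 0.5 kcal/mol barrier in electronic energy above the reactant at its lowest located minimum at B3LYP-D3(BJ)/def2-TZVP//B3LYP-D3(BJ)/def2-SVP in the gas phase. For the whole step it has a reaction energy that comes to -64.9 kcal/mol in electronic energy between the separate, relaxed molecules of the two sides at B3LYP-D3(BJ)/def2-TZVP//B3LYP-D3(BJ)/def2-SVP in the gas phase. How large is the shift in the barrier? With B3LYP-D3(BJ)/def2-SVP as the reference, B3LYP-D3(BJ)/def2-TZVP//B3LYP-D3(BJ)/def2-SVP moves the barrier, counted from the reactant at its lowest located minimum, by no more than 0.5 kcal/mol, in electronic energy in the gas phase: the two values count as about the same.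

Next, keep that basis set and change the method. The first such single point arrives at a 1.5 kcal/mol barrier in electronic energy above the reactant at its lowest located minimum at M06-2X/def2-TZVP//B3LYP-D3(BJ)/def2-SVP in the gas phase. Its figure for the whole step is a reaction energy that comes to -64.6 kcal/mol in electronic energy between the separate, relaxed molecules of the two sides at M06-2X/def2-TZVP//B3LYP-D3(BJ)/def2-SVP in the gas phase. And the shift here? With B3LYP-D3(BJ)/def2-SVP as the reference, M06-2X/def2-TZVP//B3LYP-D3(BJ)/def2-SVP moves the barrier, counted from the reactant at its lowest located minimum, by no more than 0.5 kcal/mol, in electronic energy in the gas phase: the two values count as about the same.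

One method remains, on the same basis set. It yields a 1.9 kcal/mol barrier in electronic energy above the reactant at its lowest located minimum at ωB97M-V/def2-TZVP//B3LYP-D3(BJ)/def2-SVP in the gas phase. For the whole step it has a reaction energy that comes to -62.6 kcal/mol in electronic energy between the separate, relaxed molecules of the two sides at ωB97M-V/def2-TZVP//B3LYP-D3(BJ)/def2-SVP in the gas phase. That leaves the last shift. With B3LYP-D3(BJ)/def2-SVP as the reference, ωB97M-V/def2-TZVP//B3LYP-D3(BJ)/def2-SVP moves the barrier, counted from the reactant at its lowest located minimum, by no more than 0.9 kcal/mol, in electronic energy in the gas phase: the two values count as about the same.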